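Notes to self on one fork. What the two paths share: the same two molecules, `CC(=O)[CH:4]=[N+:8]=[N-:2]` and `CC(=O)OC[C:6]#[C:7]C`. In `CC(=O)[CH:4]=[N+:8]=[N-:2]` the chain C4, N8, N2 is the diazo unit: C4 carries a hydrogen and the acetyl group, N8 stands in the middle with the formal plus charge, and N2 is the end atom with the formal minus charge. In `C[C:7]#[C:6]COC(C)=O` C6 and C7 are the two carbons of the triple bond. C6 carries the methylene that leads to the acetate oxygen, and C7 carries a methyl group.

Whichever way the molecules meet, C4 and N2 each take one new bond to a carbon of the triple bond, and N8 takes none. Two bonds form in each path, and a ring of five atoms closes from C4, N8, N2, C6 and C7. As drawn, C4-N8 drops to a single bond in each product, and C6-C7 drops to a double bond.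

The fork lies in the orientation alone. Path 1 is drawn as `CC(=O)[CH:4]=[N+:8]=[N-:2].CC(=O)OC[C:6]#[C:7]C>>CC(=O)OC[C:6]1=[C:7](C)[C@@H:4](C(C)=O)[N:8]=[N:2]1`. Here C4-C7 forms and N2-C6 forms, giving `CC(=O)OC[C:6]1=[C:7](C)[C@@H:4](C(C)=O)[N:8]=[N:2]1`, with C4 in the ring next to the carbon that holds the methyl group. Path 2 is drawn as `CC(=O)[CH:4]=[N+:8]=[N-:2].CC(=O)OC[C:6]#[C:7]C>>CC(=O)OC[C:6]1=[C:7](C)[N:2]=[N:8][C@@H:4]1C(C)=O`. Here C4-C6 forms and N2-C7 forms, giving `CC(=O)OC[C:6]1=[C:7](C)[N:2]=[N:8][C@@H:4]1C(C)=O`, with C4 in the ring next to the carbon that holds the methylene. Put in one line: C6 ends up bonded to N2 in path 1 and to C4 in path 2, and C7 the other way round.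

Questions to keep open. How far have the new bonds come at each transition state? How high is each barrier? Where, if anywhere, do the two transition states differ? Do the two product rings differ in energy?

Both transition states have the same outline in the calculation: the reacting atoms form a ring of five atoms, and the carbonyl group on C4 is s-trans, its oxygen on the side of its bond to C4 away from the double bond C4-N8.

Now bond by bond. For the numbers from here on, the charges are IAO charges and the bond orders are of Wiberg's kind, in the IAO basis, at B3LYP-D3(BJ)/def2-SVP. Take the new bonds of path 1 in turn: C4-C7 has made 29% of its change in bond order at the transition state of path 1, and N2-C6 has made 27% of its change in bond order. Then the new bonds of path 2, where the carbon partners are exchanged: C4-C6 has made 29% of its change in bond order at the transition state of path 2, and N2-C7 has made 27% of its change in bond order. As for the place of these saddle points along their paths, the transition state is early in both paths.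

Next, the heights. For everything that comes, unless the sentence names something else, read every energy as electronic energy at ωB97M-V/def2-TZVP on geometries from B3LYP-D3(BJ)/def2-SVP in the gas phase and every barrier as measured from the separated molecules. Set side by side, the barrier in electronic energy above the separated molecules at ωB97M-V/def2-TZVP//B3LYP-D3(BJ)/def2-SVP in the gas phase on path 2, 17.5 kcal/mol, and that on path 1, 17.7 kcal/mol, are about the same. Written as one gap, the barrier in electronic energy above the separated molecules at ωB97M-V/def2-TZVP//B3LYP-D3(BJ)/def2-SVP in the gas phase of path 1 and that of path 2 lie 0.2 kcal/mol apart, which counts as about the same. Note for later: path 2 and path 1 lie too close to name a winner.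

Where could the two transition states part ways? C4 and N2 are the atoms of the diazo unit that take the new bonds, and here the two paths are about the same in the charge on C4 and the charge on N2, all at the transition state. That leaves the two carbons of the triple bond, which meet different partners in the two paths. Path 1 has -0.10 e on C6 at the transition state of path 1 and -0.03 e on C7. Path 2 has -0.10 e on C6 at the transition state of path 2 and -0.04 e on C7.

And the two product rings? The reaction energy in electronic energy between the separate, relaxed molecules of the two sides at ωB97M-V/def2-TZVP//B3LYP-D3(BJ)/def2-SVP in the gas phase on path 2, -51.9 kcal/mol, and that on path 1, -51.4 kcal/mol, are about the same.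

Last pair of barriers to keep beside the ones above: the barrier in electronic energy above the separated molecules at B3LYP-D3(BJ)/def2-SVP in the gas phase on path 2, 12.6 kcal/mol, and that on path 1, 13.0 kcal/mol, are about the same.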